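The forecaster saw the structures, the bonds that change, the level and the medium; it saw no number of the calculation. The step in question is `C[C:2]#[N+:3][CH2-:9].COC(OC)/[CH:6]=[CH:5]\C>>COC(OC)[C@H:6]1[CH2:9][N:3]=[C:2](C)[C@H:5]1C`. As drawn, from left to right, this step is a 1,3-dipolar cycloaddition of a nitrile ylide to an alkene. Partner A is `[CH2-:9][N+:3]#[C:2]C`, which bears C2, N3 and C9, and partner B is `C/[CH:5]=[CH:6]\C(OC)OC`, which bears C5 and C6.

The drawing itself gives the following. In partner A, C2 carries a methyl group and is joined through N3 to the methylene end C9. In partner B, C5 carries a methyl group, and C6 carries a carbon with two methoxy groups on it. The bonds C2-C5 and C9-C6 form, C5-C6 drops to a single bond, and C2-N3 drops from a triple to a double bond. The product on the right holds a five-membered ring with one nitrogen atom in it.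

From these structures the forecaster reasoned that C2 was the electrophilic terminus of partner A and that C9 was its strongly nucleophilic end, probably mistakenly, since in a simple nitrile ylide the nitrile carbon, here C2, is usually the more nucleophilic end. It reasoned that the filled orbital of partner A and the empty orbital of partner B would govern the encounter. It held that the acetal group should make C6 the more electrophilic alkene carbon (probably a mistake, as that carbon is more likely C5), and that the methyl group on C5 should act as a weak donor. The forecaster inferred that C9-C6 would be considerably more advanced than C2-C5 at the transition state, since C2 would also have to wait for the linear framework of partner A to bend. The forecaster expected both forming bonds to stay long relative to their final single-bond lengths, so the transition state should be early. The forecaster judged that a high-lying dipole would face a low electronic barrier with a neutral alkene. It reasoned that bringing two molecules together would add a free-energy penalty through lost translational and rotational entropy, and that the alkene with its acetal would be somewhat hindered. It inferred a figure for the free-energy barrier from these contributions.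

The calculation locates a transition state with a single imaginary frequency of 305i cm-1. The optimised structure has C2-C5 measuring 2.43 Å at the transition state, and the forecast of 2.45 Å for C2-C5 is 0.02 Å longer than the calculated value and counts as a hit. Across the ring the computed structure shows C9-C6 measuring 2.51 Å. The forecast of 2.15 Å for C9-C6 is 0.36 Å shorter than the calculated value. For scale, the product ring carries C2-C5 measuring 1.53 Å at the product end of the path and C9-C6 measuring 1.55 Å.

Distances are one measure of progress, and electron sharing is another. The charges are IAO charges and the bond orders are of Wiberg's kind, in the IAO basis, at B3LYP-D3(BJ)/def2-SVP. In these terms the structure carries C2-C5 with a bond order of 0.23 at the transition state and C9-C6 with a bond order of 0.22. Inside the partners the same structure has C5-C6 with a bond order of 1.66 and C9-N3 with a bond order of 1.46. C2-C5 has covered 24% of the way to its product bond order, and C9-C6 has covered 22% of the way to its product bond order. At the transition state, C2-C5 and C9-C6 are about equally far along, with a synchronicity of 0.97 at the transition state. The blind forecast that C9-C6 would be considerably more advanced than C2-C5 does not hold. On the shape of the path, the path runs in one stage, and along the path C9-C6 and C2-C5 change together. The two forming bonds have made 23% of their change in bond order on average at the transition state. As for the place of the saddle point on the path, the blind forecast that the transition state would be early holds: this is an early transition state.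

What remains is the energy of the step. Energies are given in free energy (low modes after Grimme, 1 M) at ωB97M-V/def2-TZVP//B3LYP-D3(BJ)/def2-SVP in the gas phase and a barrier is counted from the separated molecules, unless something else is named. The step as a whole carries a -60.4 kcal/mol reaction energy between the separate, relaxed molecules of the two sides, in free energy (low modes after Grimme, 1 M) at ωB97M-V/def2-TZVP//B3LYP-D3(BJ)/def2-SVP in the gas phase. The electronic climb to the saddle point divides into separate terms. The 10.0 kcal/mol of electronic energy to distort partner A, the 4.5 kcal/mol of electronic energy to distort partner B and the electronic interaction energy of -12.0 kcal/mol between them add up to the barrier of 2.5 kcal/mol in electronic energy above the separated molecules at B3LYP-D3(BJ)/def2-SVP in the gas phase. The calculation arrives at a barrier that comes to 17.5 kcal/mol above the separated molecules, in free energy (low modes after Grimme, 1 M) at ωB97M-V/def2-TZVP//B3LYP-D3(BJ)/def2-SVP in the gas phase. The blind forecast of 23.0 kcal/mol for the barrier in free energy (low modes after Grimme, 1 M) above the separated molecules at ωB97M-V/def2-TZVP//B3LYP-D3(BJ)/def2-SVP in the gas phase lies 5.5 kcal/mol over the calculated value.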